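How high is the barrier for `c1cc([C:6](CCC/[CH:4]=[CH:9]/[CH:2]=[CH2:7])=[CH2:3])co1>>c1cc([C@@:6]23CCC[C@@H:4]2[CH:9]=[CH:2][CH2:7][CH2:3]3)co1`, and how far off was a forecast made from the structures alone?

The forecaster reasoned at first sight that the four-carbon unit running from C4 through C9 and C2 to C7 would serve as the diene and that the alkene of C6 and C3 would be its partner. Let us read the drawing with that in mind. C6 carries the furan ring, the methylene C3 and a chain of three saturated carbons that runs to C4, while C7 is the bare methylene end of the diene unit. Two bonds form, C7-C3 and C4-C6. As drawn, C9-C4, C7-C2 and C3-C6 drop to single bonds and C2-C9 rises to a double bond. The product as drawn has a five-membered ring fused to a six-membered ring, and the furan ring sits on the quaternary fusion carbon.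

As drawn, from left to right, this step is an intramolecular Diels-Alder reaction.

Now the height of the climb. The forecaster judged that neither partner was strongly activated, so it expected no large electronic push to ease the barrier. It reasoned that the furan ring would stabilise the reactant slightly. The forecaster thought that the tether would lower the entropic cost, and it thought that the forming five-membered ring would exact a price in return. The forecaster inferred its figure for the barrier from these points.

Next, the two forming bonds. The forecaster argued that C4-C6 should lag and be the longer, since it would join a substituted diene end to a fully substituted carbon held by the tether. It expected C7-C3 to lead and to be the shorter, because that bond would join two unsubstituted methylene ends. The forecaster concluded that such lengths should mark a transition state roughly midway between reactant and product, which it called central.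

Let us take the climb first. For the energies, what follows is electronic energy at ωB97M-V/def2-TZVP on geometries from B3LYP-D3(BJ)/def2-SVP in the gas phase wherever nothing else is named, with each barrier counted from the reactant at its lowest located minimum. On the geometries optimised at B3LYP-D3(BJ)/def2-SVP, the saddle point's and those of the minima on both sides, the barrier in electronic energy above the reactant at its lowest located minimum in the gas phase comes to 24.2 kcal/mol at B3LYP-D3(BJ)/def2-SVP, 21.7 kcal/mol at PBE0-D3(BJ)/def2-SVP, 29.8 kcal/mol at ωB97X-D/6-311+G(d,p), 31.0 kcal/mol at ωB97X-D/def2-TZVP and 30.3 kcal/mol at ωB97M-V/def2-TZVP. The blind forecast of 27.0 kcal/mol for the barrier in electronic energy above the reactant at its lowest located minimum at ωB97M-V/def2-TZVP//B3LYP-D3(BJ)/def2-SVP in the gas phase came out 3.3 kcal/mol too low. The overall step comes with a reaction energy of -35.1 kcal/mol in electronic energy between the separate, relaxed molecules of the two sides at ωB97M-V/def2-TZVP//B3LYP-D3(BJ)/def2-SVP in the gas phase. For a polar medium, going from the gas phase to the SMD (solvation model based on density) continuum model of acetonitrile at B3LYP-D3(BJ)/def2-SVP, in electronic energy, moves the barrier, counted from the reactant at its lowest located minimum, by 0.4 kcal/mol, which counts as about the same. For a nonpolar one, going from the gas phase to the SMD (solvation model based on density) continuum model of toluene at B3LYP-D3(BJ)/def2-SVP, in electronic energy, moves the barrier, counted from the reactant at its lowest located minimum, by 0.3 kcal/mol, which counts as about the same.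

Now to the saddle point itself, which has a single imaginary frequency of 477i cm-1. Between the methylene ends the calculation places a C7-C3 distance of 2.06 Å at the transition state. The forecast of 2.20 Å for C7-C3 came out 0.14 Å too long, which counts as a hit. The finished bond has a C7-C3 distance of 1.53 Å at the product end of the path. At the tethered end, the optimised structure has a C4-C6 distance of 2.48 Å at the transition state. The forecast of 2.40 Å for C4-C6 came out 0.08 Å too short, which counts as a hit. The finished bond there has a C4-C6 distance of 1.56 Å at the product end of the path. In the imaginary mode, C7-C3 makes up 77% of the stretching of the two forming bonds in the imaginary mode, and C4-C6 makes up 23% of the stretching of the two forming bonds in the imaginary mode.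

That leaves the question of how far each bond has come. Charges are IAO charges and bond orders are Wiberg bond orders in the IAO basis, at B3LYP-D3(BJ)/def2-SVP. The two forming bonds stand at a bond order of 0.49 for C7-C3 at the transition state and a bond order of 0.26 for C4-C6. Inside the diene unit the saddle point has a bond order of 1.38 for C2-C9, a bond order of 1.42 for C7-C2 and a bond order of 1.53 for C9-C4. The old alkene of the partner has a bond order of 1.41 for C3-C6. On one methylene end the charges read -0.29 e on C7 at the reactant end of the path beside -0.24 e on C7 at the transition state. On the other they read -0.30 e on C3 at the reactant end of the path beside -0.25 e on C3 at the transition state. C7-C3 has covered 49% of the way to its product bond order, and C4-C6 has covered 27% of the way to its product bond order. The two forming bonds have made 38% of their change in bond order on average. Along the path the bonds change in one stage. The blind forecast that the transition state would be central does not hold: this is an early transition state.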